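The question is what each molecule in the step `C[Si](C)(C)O[C:7](=[CH2:4])[CH2:3][O:6][S@:5](C)=O>>C[Si](C)(C)O[C:7]([CH2:4][S@@:5](C)(=O)=[O:6])=[CH2:3]` is, and which bonds are new and which are gone between the labelled atoms.

The step drawn here, read from left to right, is a [2,3] rearrangement of an allyl sulfinate to an allyl sulfone.

C7 carries a trimethylsiloxy group through its oxygen and stands between two methylene carbons, C3 and C4. In the reactant, C4 is the methylene end of the double bond to C7, and C3 is bonded to O6. S5, the neighbour of O6, carries a methyl group and a doubly bonded oxygen, and it has a defined configuration as drawn. The reactant is the methanesulfinate ester of an allyl alcohol with the trimethylsiloxy group on its central carbon. The product is an allyl methyl sulfone with that group on the central carbon of its allyl unit, and its sulfur carries two doubly bonded oxygens, one of them O6. On the product side, the new bond is C4-S5, which joins the sulfur to the former methylene end of the double bond. C3-O6 is gone, and C3 is now the methylene end. C7-C3 rises to a double bond, C4-C7 drops to a single bond, and O6-S5 rises to a double bond.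

Each reaction energy is taken between the reactant and the product, each at its lowest located minimum; one set of geometries, optimised at B3LYP-D3(BJ)/def2-SVP, serves both levels; electronic energies in the gas phase are used throughout. The reaction energy of this step is -9.1 kcal/mol at M06-2X/def2-TZVP, -10.8 kcal/mol at ωB97M-V/def2-TZVP; the shift is -1.7 kcal/mol. Over 97 counted steps of this class, the median shift is -2.1 kcal/mol, with eight of ten between -2.4 kcal/mol and -1.8 kcal/mol; this step, one of those counted, lies over that span. Given a further step of the class, take 2.1 kcal/mol off its reaction energy at M06-2X/def2-TZVP to estimate the one at ωB97M-V/def2-TZVP, usually to within 0.3 kcal/mol, as far as that span reaches from the median; the margin is on the shift between the two levels alone, not on how accurate either level is. This step by the rule: -9.1 kcal/mol less 2.1 kcal/mol comes to -11.2 kcal/mol, against -10.8 kcal/mol at ωB97M-V/def2-TZVP; 0.4 kcal/mol apart, outside the margin.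

How often such an estimate holds was counted on some computed cases of the class; for further cases it may hold less often.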